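`[C-:3]#[O+:4].CC(C)=[C:8](N)[NH:7]O`

Three atoms make up the ring in which bonds form and break here: C3, N7 and C8. It pays to be strict about what the drawings say and what they leave open.

The partners are carbon monoxide, `[C-:3]#[O+:4]`, and an enamine-like molecule that carries an amino group and a hydroxyamino group on one alkene carbon, `CC(C)=[C:8](N)[NH:7]O`. In the latter, C8 is the alkene carbon and N7 is the nitrogen that bears the hydroxyl group; the two are joined directly. The product is `CC(C)=[C:8](N)[C:3](=[O:4])[NH:7]O`. There C3 stands between C8 and N7 and still carries O4, now by a double rather than a triple bond. Read as bonds, C3-C8 forms, N7-C3 forms and N7-C8 breaks. The carbon of carbon monoxide is thus inserted into a bond between carbon and nitrogen, and at the saddle point the reacting atoms close a ring of three.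

That is all the drawings tell. What remains open? How many stages does the path have? Where on it does the transition state lie? How high is the barrier? And where do the three bonds stand at a given point of the way?

A word on the measures comes in at this place, so that each value can be read properly: the charges are IAO charges and the bond orders are of Wiberg's kind, in the IAO basis. For the energies, unless something else is named, an energy here is an electronic energy at B3LYP-D3(BJ)/def2-SVP in the gas phase, and a barrier is counted from the complex of the two partners.

The question of stages is the plainest one, and the computed path settles it: the path runs in one stage.

Next, what must be known is how the ring looks around the middle of the stretch. There are three things to inspect: the distance from C3 to each of its future neighbours, and the state of the old link between N7 and C8. In the calculation, 51% into the stretch of the path in which the bonds change, the electronic energy at B3LYP-D3(BJ)/def2-SVP in the gas phase stands at 49.3 kcal/mol above the complex of the two partners; C3-C8 is 1.94 Å long (bond order 0.28), N7-C3 is 1.65 Å long (0.68), N7-C8 is 1.61 Å long (0.76).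

Is that point already the top? Locating the saddle point needs its own value: the transition state comes at 65% of the stretch of the path in which the bonds change. A position along the path is one measure and the progress of the bonds is another, and on the latter measure judged by how far the bond changes have come, the transition state is central.

A sceptic also asks when each bond passes the midpoint of its own change, one bond at a time. For the link from carbon monoxide to nitrogen, N7-C3 reaches half of its change at 47% of the stretch of the path in which the bonds change. For the link to the alkene carbon, C3-C8 reaches half of its change at 63% of that stretch. For the old bond, N7-C8 reaches half of its change at 67% of that stretch.

What is left to inspect lies beyond the saddle point. The same three distances are worth reading again there, along with the energy. On the product side of the top, 76% into the stretch of the path in which the bonds change, the electronic energy at B3LYP-D3(BJ)/def2-SVP in the gas phase stands at 52.3 kcal/mol above the complex of the two partners; C3-C8 is 1.66 Å long (bond order 0.72), N7-C3 is 1.44 Å long (1.03), N7-C8 is 1.83 Å long (0.37).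

Finally the height itself. How much must be paid to push one carbon atom into this bond? The path's own top corresponds to a barrier in electronic energy above the complex of the two partners at B3LYP-D3(BJ)/def2-SVP in the gas phase that comes to 56.2 kcal/mol. One model alone is a thin basis for a height, and a second treatment on the same geometries yields a barrier in electronic energy above the complex of the two partners at ωB97M-V/def2-TZVP//B3LYP-D3(BJ)/def2-SVP in the gas phase that comes to 65.1 kcal/mol.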